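`CC(C)(C)[C:4]1=[CH:9][C@:1]2(F)[C:5](=O)[O:2][C@H:8]1[CH:6]=[CH:11]2>>O=[C:5]=[O:2].CC(C)(C)[c:4]1[cH:8][cH:6][cH:11][c:1](F)[cH:9]1`

`O=[C:5]1[O:2][C@@H:8]2[CH:6]=[CH:11][C@@:1]1(F)[CH:9]=[CH:4]2>>O=[C:5]=[O:2].F[c:1]1[cH:11][cH:6][cH:8][cH:4][cH:9]1`

The pair shown is made of two reactions of a single class: each time, from left to right as drawn, a retro-Diels-Alder loss of carbon dioxide from the bicyclic adduct of a 2-pyrone and an alkyne.

Same in both: the left-hand side is one bridged bicyclic lactone, with fluorine on bridgehead C1, hydrogen on bridgehead C8, and three two-atom bridges between them: O2-C5 (C5 is the carbonyl carbon), C11-C6 and C9-C4. The right-hand side is two molecules. One is carbon dioxide, built from C5, O2 and the carbonyl oxygen. The other is a benzene ring of C1, C9, C4, C8, C6 and C11, with fluorine on C1. Two bonds break: C1-C5 and C8-O2. No new pair of atoms gets bonded. O2-C5 rises to a double bond. C1-C11, C1-C9, C6-C8 and C8-C4, single on the left, gain double-bond character in the benzene ring. C11-C6 and C9-C4, double on the left, are benzene ring bonds on the right.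

The one change is the group on C4: tert-butyl in the tert-butyl member, hydrogen in the hydrogen member. On the left, C4 is a doubly bonded carbon next to C8, an end of the breaking bond C8-O2, and C9 separates it from C1. On the right, the group sits on ring atom C4, next to C8, with C9 between it and C1.

Either member's reaction energy is a difference between the separate, relaxed molecules of the two sides: right-hand side less left-hand side; the reaction energies compared come from the single level B3LYP-D3(BJ)/def2-SVP, for the gas phase; which member has the lower, that is the more negative, reaction energy is said only for differences above 1.0 kcal/mol; the four numbers rest on the structures optimised at B3LYP-D3(BJ)/def2-SVP, on which the harmonic frequencies are computed at the same level; the conditions behind a free energy are an ideal gas at 1 atm for each molecule, and 298.15 K; two product molecules have more free motion than the one reactant had, and only the free energy counts that gain of entropy.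

In electronic energy the reaction energy of the tert-butyl member is -48.9 kcal/mol and that of the hydrogen member -53.5 kcal/mol; the hydrogen member's reaction energy is the lower of the two, by 4.6 kcal/mol.

In free energy, -62.1 kcal/mol is computed as the reaction energy of the tert-butyl member, -66.2 kcal/mol as that of the hydrogen member, so that the hydrogen member lies 4.1 kcal/mol lower.

On paper, the hydrogen member's reaction forwards and the tert-butyl member's backwards add up to an exchange, whose energy is the hydrogen member's reaction energy less the tert-butyl member's.

On going from electronic energy to free energy the reaction energy of the tert-butyl member shifts by -13.2 kcal/mol, the one of the hydrogen member by -12.7 kcal/mol; the difference was -4.6 kcal/mol and becomes -4.1 kcal/mol: a change of 0.5 kcal/mol.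

The count for this class covers 329 pairs built from 247 reactions: by size, reaction energies shift by 13.4 kcal/mol in the median and differences change by 0.4 kcal/mol; eight in ten differences change by no more than 0.8 kcal/mol; a lower member can be named in electronic energy in 250 pairs: in free energy the same member is lower in 216, the other in none, and the call is too close in 34; the pairs counted for the class include this pair.

For one more pair from the class, the difference in electronic energy serves as the estimate in free energy, to within 0.8 kcal/mol eight times out of ten; of the 250 ranked pairs the ranking survives in 216; for a single reaction energy the median shift is 13.4 kcal/mol: at least twice a difference's 0.4 kcal/mol; the counts compare one setting with the other and give no verdict on the harmonic treatment.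

In this pair the difference changes by 0.5 kcal/mol, within the rule's 0.8 kcal/mol; the hydrogen member stays the lower member, in electronic energy and in free energy.

How often such an estimate holds was counted on some computed cases of the class; for further cases it may hold less often.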